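Here is the problem as it is set. The ketone `C=C(CC)C(C)=O` splits into `C=C=CC` and `CC=O`, and with labels the step reads `C=[C:6]([C:9](C)=O)[CH2:4]C>>C=[C:6]=[CH:4]C.C[CH:9]=O`. What barrier and what reaction energy does the calculation give for it?

The energies are electronic energies at B3LYP-D3/TZVP in the gas phase, each side as the set optimised it, each molecule on its own: the energies and the saddle point come from the RGD1 data set, which assigned the saddle point to this reaction with a trained classifier and reports no path followed from it at a DFT level. Ours are the bond orders (Wiberg, IAO basis) and the IAO charges, at B3LYP-D3(BJ)/def2-SVP on the set's geometries.

Now the solution. Begin with the drawn structures. In the reactant, C6 carries the acetyl carbon C9 and the saturated carbon C4, and H4 sits on C4. Which bonds change? C4-H4 breaks, C9-C6 breaks, and C9-H4 forms. In the products C4-C6 is drawn as a double bond. Which atoms make up the reacting ring? H4, C4, C6 and C9, so you have a ring of four atoms.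

What would you expect from that alone? The forecaster reasoned that a four-centre hydrogen transfer is electronically disfavoured. It reasoned that H4 could reach C9 only through severe bending. The forecaster pictured H4 roughly equally distant from C4 and C9, with the old bond stretched beyond its normal length, and it thought that the new bond would not be complete. The barrier was expected to lie in the range of forbidden four-centre fragmentations.

Where does H4 sit at the saddle point? The calculation gives C9-H4 at 1.20 Å and C4-H4 at 1.85 Å and C9-C6 at 1.61 Å at the transition state. On the new bond: the forecast of 1.43 Å for C9-H4 was 0.23 Å too long. On the breaking bond to hydrogen: the forecast of 1.38 Å for C4-H4 was 0.47 Å too short. How far has each bond come? In bond-order terms, C4-H4 has made 83% of its change in bond order, and C9-H4 has made 78% of its change in bond order. For the carbon-carbon bond, C9-C6 has made 23% of its change in bond order.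

How high is the saddle point? The calculation gives a barrier of 86.7 kcal/mol above the reactant. On that height: the blind forecast of 84.0 kcal/mol for the barrier was 2.7 kcal/mol too low. For the whole step the calculation gives a 38.1 kcal/mol reaction energy. The back reaction has a reverse barrier of 48.6 kcal/mol above the separate products.

Answer: a barrier of 86.7 kcal/mol above the reactant at B3LYP-D3/TZVP; a reaction energy of 38.1 kcal/mol at B3LYP-D3/TZVP.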